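I begin with what is drawn. Here is the step: `COC[c:3]1nc[cH:6][n:8][n:2]1.CC(C)(F)[C:5]#[CH:1]>>COC[c:3]1nc[cH:6][cH:1][c:5]1C(C)(C)F.[N:8]#[N:2]`. The first molecule holds one ring of six atoms, three of them nitrogen. C3 carries the methoxymethyl group. C3 has N2 on one side and an unlabelled ring nitrogen on the other. C6 carries a hydrogen and has N8 next to it. N2 and N8 are joined to each other. So the two neighbouring nitrogens lie between C3 and C6. The second molecule is a terminal alkyne. C5 carries the carbon with two methyl groups and the fluorine. C1 is the alkyne end and carries a hydrogen.

Now I match atoms across the arrow. In the product ring, C5 sits next to C3 and C1 sits next to C6. The alkyne carbons C5 and C1 both stay in the new ring. So C3-C5 forms and C6-C1 forms. C3-N2 breaks and N8-C6 breaks. N2 and N8 leave as dinitrogen. The methoxymethyl group on C3 and the fluorinated group on C5 end up on neighbouring ring atoms. That is my list of changes, and I commit to it.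

As drawn, from left to right, this step is a Diels-Alder reaction of a triazine or pyridazine with an alkyne in which dinitrogen leaves in the same kinetic step. From the saddle point the path followed at this level leads down to the aromatic ring and dinitrogen and passes the bicyclic adduct's geometry without stopping at a minimum.

Now I fix my terms. Energies are given in electronic energy at B3LYP-D3(BJ)/def2-SVP in the gas phase and a barrier is counted from the complex of the two partners, unless something else is named. Bond orders are Wiberg bond orders in the IAO basis. I take the numbers one question at a time.

Where does the transition state lie? The transition state lies at 16% of the stretch of the path in which the bonds change. How high does it stand? The calculation gives a barrier of 27.5 kcal/mol in electronic energy above the complex of the two partners at B3LYP-D3(BJ)/def2-SVP in the gas phase. Beside it stands a barrier of 30.1 kcal/mol in electronic energy above the complex of the two partners at ωB97M-V/def2-TZVP//B3LYP-D3(BJ)/def2-SVP in the gas phase. How far have the four bonds come at the transition state? Early or late is judged here by the bond orders: on average the four forming and breaking bonds have come 20% of their way at the transition state (early under 40%, late over 60%), which makes it early; the place on the way, in per cent of the stretch, is a second measure.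

Do the four bonds change together or one after the other? Along the path C3-N2 lags behind C3-C5, and along the path N8-C6 lags behind C6-C1. And the two bonds that break? Along the path N8-C6 and C3-N2 change together. The path runs in two stages through a single transition state, with no minimum between them.

Now I look at C3 and C6, which hold the four bonds I named. The point at 51% of the stretch of the path in which the bonds change has an electronic energy at B3LYP-D3(BJ)/def2-SVP in the gas phase of 15.4 kcal/mol below the complex of the two partners, with 1.61 Å for C3-C5 (bond order 0.94), 1.52 Å for C6-C1 (1.01), 1.55 Å for C3-N2 (0.87), 1.55 Å for N8-C6 (0.88). I stay with the same four bonds and go on along the path. The point at 99% of that stretch has an energy of -62.2 kcal/mol, with 1.43 Å for C3-C5 (bond order 1.28), 1.40 Å for C6-C1 (1.38), 2.27 Å for C3-N2 (0.10), 2.32 Å for N8-C6 (0.09). The point at 99% of that stretch is not the path's end: its energy stands 30.9 kcal/mol above the minimum at the product end of the path. The calculation gives a reaction energy that comes to -93.1 kcal/mol in electronic energy between the minima at the two ends of the path at B3LYP-D3(BJ)/def2-SVP in the gas phase.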